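`CC(=O)O/[CH:2]=[CH:1]/[CH:8]=[CH:5]/C.NC(=O)[CH:4]=[CH2:9]`

What happens to the barrier when the formyl group on C4 of the alkene is swapped for a carbamoyl group?

Start with what the drawings show. The diene `C/[CH:5]=[CH:8]/[CH:1]=[CH:2]/OC(C)=O` is the same in both reactions: the acetoxy group sits on C2 and the methyl group on C5, its two end carbons. The alkene is `[CH2:9]=[CH:4]C(N)=O` in the carbamoyl member and `[CH2:9]=[CH:4]C=O` in the formyl member. Each carries its carbonyl group on C4, and its other end, C9, is a bare methylene. Two bonds form, C5-C4 and C2-C9, and the reacting atoms make a ring of six. So the group we change sits directly on an atom that gains a bond.

What would one expect before any calculation? The forecaster reasoned that the formyl group would pull harder on the alkene. It reasoned that the nitrogen lone pair of the carbamoyl group would delocalize into the carbonyl and leave a weaker electronic match with the diene. The forecaster thought the amide would add some nonbonded contact with the methyl on C5. The forecaster expected the formyl member to have the lower barrier. The forecaster judged how wide that gap would be.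

The level is ωB97M-V/def2-TZVP//B3LYP-D3(BJ)/def2-SVP in the gas phase and the energies are given in electronic energy, unless something else is named; a barrier is counted from the separated molecules. Each member's transition state is the exo one; the endo paths are not compared here. On the order of the two barriers, the blind forecast that the formyl member would have the lower barrier does not hold: the barrier in electronic energy above the separated molecules at ωB97M-V/def2-TZVP//B3LYP-D3(BJ)/def2-SVP in the gas phase for the carbamoyl member, 18.3 kcal/mol, is lower than that for the formyl member, 19.4 kcal/mol. The blind forecast of 2.5 kcal/mol for the gap by which the formyl member would lie below the other, both barriers taken in electronic energy above the separated molecules at ωB97M-V/def2-TZVP//B3LYP-D3(BJ)/def2-SVP in the gas phase, came out 3.6 kcal/mol too large. Going from the formyl member to the carbamoyl member, the barrier in electronic energy above the separated molecules at ωB97M-V/def2-TZVP//B3LYP-D3(BJ)/def2-SVP in the gas phase of the carbamoyl member lies 1.1 kcal/mol below that of the formyl member.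

Now look inside each transition state. The change stands on C4. The next bond to ask about is C5-C4, with C2-C9 as its partner across the ring. Charges are IAO charges and bond orders are Wiberg bond orders in the IAO basis, at B3LYP-D3(BJ)/def2-SVP. The transition state is early in both members. For the two new bonds, at the transition state of the carbamoyl member, C5-C4 is less advanced than C2-C9. Turning to the formyl member, C2-C9 is further along than C5-C4 at the transition state of the formyl member. Beside those two statements, the two members are about the same in the mean share of their change in bond order that the two forming bonds have made, the charge on C5, the charge on C2, the charge on C4 and the charge on C9, all at the transition state. Spend the next look on how evenly the two bonds change, where the synchronicity at the transition state of the carbamoyl member, 0.79, is larger than that at the transition state of the formyl member, 0.68.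

The step ends in a six-membered ring, `CC(=O)O[C@H:2]1[CH:1]=[CH:8][C@@H:5](C)[C@H:4](C(N)=O)[CH2:9]1` for the carbamoyl member and `CC(=O)O[C@@H:2]1[CH:1]=[CH:8][C@H:5](C)[C@@H:4](C=O)[CH2:9]1` for the formyl member. C8-C1 rises to a double bond, while C5-C8, C1-C2 and C4-C9 each drop to a single bond. For the energy of that whole step, the reaction energy in electronic energy between the separate, relaxed molecules of the two sides at ωB97M-V/def2-TZVP//B3LYP-D3(BJ)/def2-SVP in the gas phase for the formyl member, -43.8 kcal/mol, is higher than that for the carbamoyl member, -46.7 kcal/mol. One pair of barriers remains for you to set beside those already named, and here the barrier in electronic energy above the separated molecules at B3LYP-D3(BJ)/def2-SVP in the gas phase for the carbamoyl member, 11.2 kcal/mol, is lower than that for the formyl member, 12.3 kcal/mol.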